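`C1CC1[N+:1](=[CH2:2])[O-:3].CN(C)[CH:5]=[CH2:8]`

Student: Which bonds change when these two molecules join, and how high is the barrier on the way?

Tutor: The two bonds to be made are C2-C5 and O3-C8, and the reaction as drawn is `C1CC1[N+:1](=[CH2:2])[O-:3].CN(C)[CH:5]=[CH2:8]>>CN(C)[C@@H:5]1[CH2:2][N:1](C2CC2)[O:3][CH2:8]1`. Alongside those two new bonds, C2-N1 drops to a single bond and C5-C8 drops to a single bond. Let us read the partners one at a time. In `[CH2:2]=[N+:1]([O-:3])C1CC1`, N1 carries a cyclopropyl group and a formal positive charge; it is double-bonded to the methylene carbon C2 and single-bonded to O3, which carries a formal negative charge. In `[CH2:8]=[CH:5]N(C)C`, C5 bears the dimethylamino group and is double-bonded to C8, a methylene end. C2 and O3 are the two ends of the three-atom chain C2, N1, O3, and C5 and C8 are the two ends of the alkene. C2 meets C5 and O3 meets C8, so chain and alkene close into a ring. That ring, in `CN(C)[C@H:5]1[CH2:8][O:3][N:1](C2CC2)[CH2:2]1`, has five atoms: C2, N1, O3, C8 and C5. The cyclopropyl group stays on N1, the dimethylamino group stays on C5, and both formal charges are gone.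

As drawn, from left to right, this step is a 1,3-dipolar cycloaddition of a nitrone to an alkene.

The path treated here runs through the exo transition state, where the reacting atoms form a ring of five atoms. What remains open is how the energy and the bonds behave on the way from the two partners to that ring. Two conventions come in here. The level is B3LYP-D3(BJ)/def2-SVP in the gas phase, the energies are given in electronic energy and a barrier is counted from the complex of the two partners, unless something else is named. The bond orders are of Wiberg's kind, in the IAO basis and the charges are IAO charges.

Now walk along the path with your eye on C2-C5 and O3-C8: the point at 4% of the stretch of the path in which the bonds change has an electronic energy at B3LYP-D3(BJ)/def2-SVP in the gas phase of 10.7 kcal/mol above the complex of the two partners, with 2.69 Å for C2-C5 (bond order 0.06), 2.50 Å for O3-C8 (0.06).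

Where does the transition state lie? The transition state comes at 52% of the stretch of the path in which the bonds change. The climb to it comes out as a barrier of 23.7 kcal/mol above the complex of the two partners, in electronic energy at B3LYP-D3(BJ)/def2-SVP in the gas phase. Beside it stands a barrier of 26.0 kcal/mol above the complex of the two partners, in electronic energy at ωB97M-V/def2-TZVP//B3LYP-D3(BJ)/def2-SVP in the gas phase.

How far have the two forming bonds come at the transition state? The two forming bonds have made 43% of their change in bond order at the transition state, on average: by that measure (under 40% early, over 60% late) it is central; where it lies on the way, in per cent of the stretch, is another measure.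

Do C2-C5 and O3-C8 change together or one after the other? Along the path C2-C5 and O3-C8 change together. The path runs in one stage.

Then look again at C2-C5 and O3-C8: the point at 99% of the stretch of the path in which the bonds change has an electronic energy at B3LYP-D3(BJ)/def2-SVP in the gas phase of 7.0 kcal/mol below the complex of the two partners, with 1.65 Å for C2-C5 (bond order 0.91), 1.53 Å for O3-C8 (0.90). From the point at 99% of that stretch the energy has 7.3 kcal/mol yet to fall to the minimum at the product end of the path. The calculation gives a reaction energy of -14.3 kcal/mol between the minima at the two ends of the path, in electronic energy at B3LYP-D3(BJ)/def2-SVP in the gas phase.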